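In `CN(N)[C:5](=[O:4])[CH2:7][C:8](C)=O` the carbon C5 carries the carbonyl oxygen O4 and a nitrogen that bears a methyl group and an amino group, and the methylene carbon C7 links C5 to C8, the carbonyl carbon of an acetyl group; the product as drawn is `CN(N)[C:5]([O:4][C:8](C)=O)=[CH2:7]`. The steps classed with this one are steps that start from one molecule, taken from two public data sets and computed anew; they share one pattern of bonds with it: a carbon-oxygen bond forms, a carbon-carbon bond breaks, a carbon-carbon single bond becomes a double bond and a carbon-oxygen double bond becomes a single bond. The sorting looks at the changing bonds and at which of them share an atom, at nothing beyond in the molecule; the members hold up to 10 non-hydrogen atoms. The reactant is an open chain with two carbonyl groups, one on either side of C7. The oxygen that takes part is O4, the one on C5; the carbonyl oxygen on C8 stands outside the reacting atoms. The new bond C8-O4 forms between the acetyl carbon and that oxygen, and C7-C8 breaks. C7-C5 rises to a double bond, and C5-O4 drops to a single bond. At the saddle point C5, O4, C8 and C7 form a ring of four atoms. In the product C7 is a terminal methylene, C5 bears that methylene, O4 and the nitrogen, and C8 bears O4, its methyl group and its carbonyl oxygen, with the acetyl group now on oxygen. The two barriers told here count from the minimum at the reactant end of the path; in this class one molecule passes through the saddle point; all at B3LYP-D3(BJ)/def2-SVP in the gas phase, the geometries and harmonic frequencies too. Vibrations keep half a quantum each even at absolute zero: the zero-point energy; its change on the way to the saddle point goes into the barrier. This step's barrier goes from 51.6 kcal/mol in electronic energy to 50.2 kcal/mol with zero-point energy: by -1.4 kcal/mol. 244 steps counted for the class: a median correction of -2.4 kcal/mol, four in five between -3.3 kcal/mol and -1.3 kcal/mol; this step's correction lies inside that range. For a further step of the class: its electronic barrier less 2.4 kcal/mol, margin 1.1 kcal/mol: enough in at least four of five counted steps. On this step the rule predicts 49.2 kcal/mol, the calculation finds 50.2 kcal/mol, 1.0 kcal/mol away, inside the margin.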